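Read the left-hand side of this reaction with me: `CC[n:8]1[n:7][c:1](-c2ccc([N+](=O)[O-])cc2)[o:6][c:5]1=O>>CC[N-:8][N+:7]#[C:1]c1ccc([N+](=O)[O-])cc1.O=[C:5]=[O:6]`. You have an ethyl group on N8, a para-nitrophenyl group on C1 and a carbonyl oxygen on C5. As drawn, from left to right, this step is a loss of carbon dioxide from a 1,3,4-oxadiazol-2(3H)-one to a nitrile imine.

What is the reactant, then? It is a neutral five-membered ring with two adjacent nitrogens, one ring oxygen and two ring carbons. Inside that ring, C1 is bonded to N7 and O6, while C5 is bonded to O6 and N8. N7 and N8 are bonded to each other.

What do you find on the right? Two separate molecules. One is `O=[C:5]=[O:6]`, carbon dioxide, made up of C5, O6 and the carbonyl oxygen of the reactant. The other is `CC[N-:8][N+:7]#[C:1]c1ccc([N+](=O)[O-])cc1`, an open-chain molecule with the atoms N8, N7 and C1 in a row and the para-nitrophenyl group at the C1 end.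

Which bonds are gone? Two of them: C1-O6 breaks and N8-C5 breaks. Which bonds are new? No bond joins two atoms that were apart in the reactant. C5-O6 rises to a double bond, and C1-N7 is drawn as a triple bond on the right.

And the formal charges in that chain? N7 bears a formal plus charge and N8 a formal minus charge, where the ring on the left has none at these atoms.

Electronic energies in the gas phase are used throughout; one set of geometries, optimised at B3LYP-D3(BJ)/def2-SVP, serves both levels; a reaction energy is the difference between the separate, relaxed molecules of the two sides. This step's reaction energy is 49.2 kcal/mol at B3LYP-D3(BJ)/def2-SVP and 41.4 kcal/mol at B3LYP-D3(BJ)/def2-TZVP; the shift is -7.8 kcal/mol. Within the class, over 111 counted steps, the median shift is -7.5 kcal/mol and eight of ten fall between -7.9 kcal/mol and -6.9 kcal/mol; this step is among those counted and lies inside that span. With a further step of this class in hand, the reaction energy at B3LYP-D3(BJ)/def2-TZVP is estimated as the one at B3LYP-D3(BJ)/def2-SVP less 7.5 kcal/mol, allowing 0.6 kcal/mol, that span's farthest reach from its median; the margin tells how well the one level can stand in for the other in this class, not how accurate either is. Applied to this step, the rule turns 49.2 kcal/mol into 41.7 kcal/mol (less 7.5 kcal/mol), where B3LYP-D3(BJ)/def2-TZVP gives 41.4 kcal/mol; 0.3 kcal/mol apart, inside the margin. B3LYP-D3(BJ)/def2-TZVP puts this step's reaction energy too low: on the same geometries ωB97M-V/def2-TZVP gives +54.1 kcal/mol.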